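How far does the moving proton lie from each of its two oxygens at the saddle point?

The reaction as drawn: `CC1=CC[C@H]2[C@]3(O[C@H]4[C@]2(C)[C@@H](O)C[C@@]2(C)[C@H](C)CC=C3[C@@]42[OH:8])[C@H]1O.Cn1cc[n+:6]([C:5](C)=O)c1.CC(C)[C:9](=O)[O-:7]>>CC1=CC[C@H]2[C@]3(O[C@H]4[C@]2(C)[C@@H](O)C[C@@]2(C)[C@H](C)CC=C3[C@@]42[O:8][C:5](C)=O)[C@H]1O.CC(C)[C:9](=O)[OH:7].Cn1cc[n:6]c1`.

The drawing shows an acyl transfer from an acyl imidazolium ion to an alcohol, with a carboxylate taking the proton.

Reading the drawing: in the substrate, O8 is a hydroxyl oxygen on a ring carbon that bears no hydrogen and is bonded to three other carbons, one of them an alkene carbon. Two further hydroxyl groups sit elsewhere on the skeleton and are unchanged in the drawn product. C5 is the carbonyl carbon of the acetyl group, bonded to N6 of the methylimidazolium ring, and the formal positive charge is drawn on N6. O7 is an oxygen of the isobutyrate, attached to C9, and it carries the formal negative charge. Between the two sides, O8-C5 forms and H8-O7 forms, while C5-N6 breaks and O8-H8 breaks. On the product side the ring is neutral and the former H8 sits on O7.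

Three questions, then. Is the proton at the transition state closer to O8 or to O7? How near has O8 come to C5, and how much of C5-N6 remains? And how high is the barrier?

In the reactant the computation returns a C5-N6 distance of 1.46 Å in the path's first minimum and O8-H8 at 1.00 Å at the path's reactant end. The optimised transition state has O8-C5 measuring 1.78 Å and H8-O7 at 1.08 Å and C5-N6 at 1.56 Å and O8-H8 at 1.39 Å. On the product side the new bonds appear as O8-C5 at 1.36 Å at the product end and H8-O7 at 0.98 Å at the product end of the path.

One note before turning to the bonding: bond orders are Wiberg values, computed with GFN2-xTB. For the proton, the transition state has O8-H8 with a bond order of 0.21 at the transition state and H8-O7 with a bond order of 0.61. Around C5 it has O8-C5 with a bond order of 0.50 and C5-N6 with a bond order of 0.76. On the isobutyrate there is C9-O7 with a bond order of 1.28.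

For the height, then: gas-phase electronic energy is meant, counted from the path's first minimum; at the reactant end the molecules form one complex. The source of both energies and geometries is OrbMol v2, which is a neural network potential. The potential aims to copy ωB97M-V with def2-TZVPD. A small network taught on like steps at the potential's target DFT level adjusted the electronic energies and left the geometries unchanged. This step carries an activation barrier of 12.8 kcal/mol. And where do the products lie? The step comes out with a -10.6 kcal/mol reaction energy, from the first minimum to the last, with the products still together as one complex. A single arrangement and conformer of the partners was followed, and a lower one is not ruled out. Zero-point energy is missing from the electronic energies, and a hydrogen moves in this step. Not drawn is a hydrogen bond at all three points, from a hydroxyl hydrogen that stays on its atom to an oxygen (one bond from C9). The path ends with the imidazole off the carbon, and a shallow adduct in between cannot be ruled out at the reference level.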